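The forecaster could see the structures, the bonds that change, the level and the medium, and none of the calculation's numbers. The reaction as drawn is `COc1ccc(/[CH:3]=[S+:8]/[O-:1])cc1.C[C:2]#[C:5]Br>>COc1ccc([C@@H:3]2[S:8][O:1][C:2](C)=[C:5]2Br)cc1`. The step drawn here, read from left to right, is a 1,3-dipolar cycloaddition of a sulfine (a thiocarbonyl oxide) to an alkyne. Partner A is `COc1ccc(/[CH:3]=[S+:8]/[O-:1])cc1`, which bears O1, C3 and S8, and partner B is `C[C:2]#[C:5]Br`, which bears C2 and C5. In the drawing, C3 carries the methoxyphenyl ring, C5 carries the bromine and C2 carries the methyl group. C3-C5 and O1-C2 are the two new bonds, and they close a five-membered ring of C3, S8, O1, C2 and C5, with S8 between C3 and O1.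

The forecaster reasoned that the methoxyphenyl ring should make C3 the nucleophilic end of the dipole. It reasoned that the oxygen end should be the more electronegative and less polarizable one. The bromine was expected to make C5 the more electrophilic carbon of the triple bond. The forecaster expected a stronger interaction between C3 and C5 than between O1 and C2. The C3-C5 distance at the saddle point was therefore expected to be clearly shorter than the O1-C2 distance. Both distances should remain well above their final bond lengths. The forecaster judged the methoxyphenyl ring and the methyl group to be spectators in the approach. The transition state was expected to sit midway along the path. On the height of the climb, the forecaster judged sulfines to be fairly reactive dipoles. The alkyne was expected to be mildly activated by its bromine. The barrier should lie below that of an alkyne without such activation and above that of a strongly push-pull partner.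

The optimised saddle point has a single imaginary frequency of 387i cm-1. Between the two carbon ends the structure has a C3-C5 distance of 2.27 Å at the transition state. The forecast of 2.15 Å for C3-C5 was 0.12 Å too short, which counts as a hit. Between the oxygen end and the methyl-bearing carbon it has an O1-C2 distance of 2.18 Å. The forecast of 2.45 Å for O1-C2 was 0.27 Å too long. The forecast that C3-C5 would be clearly shorter than O1-C2 at the saddle point does not hold: C3-C5 is the longer distance. The finished ring has a C3-C5 distance of 1.51 Å at the product end of the path and an O1-C2 distance of 1.36 Å. Turning to the motion at the saddle point, of the stretching of the two forming bonds in the imaginary mode, C3-C5 makes up 58%, and of the stretching of the two forming bonds in the imaginary mode, O1-C2 makes up 42%.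

How far have the bonds come at that point? For this question, the charges are IAO charges and the bond orders are of Wiberg's kind, in the IAO basis, at B3LYP-D3(BJ)/def2-SVP. The bond order of C3-C5 at the transition state, 0.30, and that of O1-C2, 0.27, are about the same. Inside the reacting frame the remaining bonds stand at a bond order of 2.41 for C5-C2 at the transition state, a bond order of 1.29 for C3-S8 and a bond order of 1.14 for S8-O1. C3-C5 has covered 30% of the way to its product bond order, and O1-C2 has covered 25% of the way to its product bond order. At the transition state, C3-C5 and O1-C2 are about equally far along. On average the two forming bonds stand at 27% of their change in bond order at the transition state. The blind forecast that the transition state would be central does not hold: the transition state is early. Along the path the bonds change in one stage.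

The frontier orbitals of the separated partners come next. Partner A has the HOMO of partner A at -5.8 eV at B3LYP-D3(BJ)/def2-SVP and the LUMO of partner A at -2.4 eV at B3LYP-D3(BJ)/def2-SVP. Partner B has the HOMO of partner B at -6.9 eV at B3LYP-D3(BJ)/def2-SVP and the LUMO of partner B at 0.3 eV at B3LYP-D3(BJ)/def2-SVP. The gap from the HOMO of partner B to the LUMO of partner A at B3LYP-D3(BJ)/def2-SVP, 4.5 eV, is smaller than the gap from the HOMO of partner A to the LUMO of partner B at B3LYP-D3(BJ)/def2-SVP, 6.1 eV.

For the energies, the level is ωB97M-V/def2-TZVP//B3LYP-D3(BJ)/def2-SVP in the gas phase and the energies are given in electronic energy, unless something else is named; a barrier is counted from the separated molecules. Each partner pays for its reshaping at the saddle point, and the electronic distortion energy of partner A at B3LYP-D3(BJ)/def2-SVP in the gas phase, 8.9 kcal/mol, is smaller than that of partner B, 12.9 kcal/mol. Set against this cost is an electronic interaction energy of -13.3 kcal/mol between the two distorted partners at the transition state at B3LYP-D3(BJ)/def2-SVP in the gas phase. Across the whole step the calculation has a reaction energy in electronic energy between the separate, relaxed molecules of the two sides at ωB97M-V/def2-TZVP//B3LYP-D3(BJ)/def2-SVP in the gas phase that comes to -57.5 kcal/mol. As for the height of the climb, on the geometries optimised at B3LYP-D3(BJ)/def2-SVP, the saddle point's and those of the minima on both sides, the barrier in electronic energy above the separated molecules in the gas phase comes to 8.4 kcal/mol at B3LYP-D3(BJ)/def2-SVP, 8.1 kcal/mol at B3LYP-D3(BJ)/6-31G(d), 12.4 kcal/mol at M06-2X/6-31G(d), 8.6 kcal/mol at PBE0-D3(BJ)/def2-SVP and 17.7 kcal/mol at ωB97M-V/def2-TZVP. The blind forecast of 17.0 kcal/mol for the barrier in electronic energy above the separated molecules at ωB97M-V/def2-TZVP//B3LYP-D3(BJ)/def2-SVP in the gas phase was 0.7 kcal/mol too low, which counts as a hit.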